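Which bonds change in the step `C[C-:3](C)[NH+:7]=[C:6](N)N.[CH4:1]>>C[C:3](C)([NH:7][CH:6](N)N)[CH3:1]`, and how high is its barrier? C3-C1 and C6-H1 have to be made, and C1-H1 has to be broken. A carbon-carbon bond forms, a carbon-hydrogen bond forms, a carbon-hydrogen bond breaks and a carbon-nitrogen double bond becomes a single bond: this pattern the step shares with the other members of its class, steps that start from two molecules, all from a public data set, all recomputed alike. For the class it counts which bonds change and which of them share an atom, nothing else in the molecules; no member has more than 10 non-hydrogen atoms. One reactant is neutral overall and carries two formal charges on neighbouring atoms: C3 bears the negative charge and N7 the positive one. C3 also bears two methyl groups and is bonded to N7. N7 bears one hydrogen and is double-bonded to C6, and C6 carries two amino groups. The other reactant is methane, in which C1 holds H1 and three further hydrogens. The atoms C3, N7 and C6 form a chain, and the two atoms of methane that react are bound for its opposite ends: C1 for C3 and H1 for C6. In the product, the new C3-C1 bond gives C3 three methyl groups alongside N7. The new C6-H1 bond gives C6 a hydrogen alongside its two amino groups and N7. N7 now stands between C3 and C6 on two single bonds, and the product carries no formal charges. Both barriers are electronic energies in the gas phase, counted from the separated molecules, on geometries from B3LYP-D3(BJ)/def2-SVP. From B3LYP/def2-SVP to B3LYP-D3(BJ)/def2-SVP this step's barrier goes from 32.3 kcal/mol to 26.7 kcal/mol: by -5.6 kcal/mol. The class's own record, 78 steps computed alike: a median move of -5.6 kcal/mol, eight of ten from -7.5 kcal/mol to -4.2 kcal/mol: this step lies inside that span. For a next step of this class computed alike: add the class's median to the barrier at B3LYP/def2-SVP and allow for 1.9 kcal/mol: in eight of ten or more of these steps the sum lay that near the barrier at B3LYP-D3(BJ)/def2-SVP. This step's own barriers, 32.3 kcal/mol at B3LYP/def2-SVP and 26.7 kcal/mol at B3LYP-D3(BJ)/def2-SVP, differ by 5.6 kcal/mol; adding the median gives 26.7 kcal/mol and leaves 0.0 kcal/mol: within the allowance. This step is itself among the 78 steps counted.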